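`[CH:2]#[N+:9][CH2-:4].C[C:3](C)=[N:8]CC#N>>C[C:3]1(C)[CH:2]=[N:9][CH2:4][N:8]1CC#N`

`C[C:2]#[N+:9][CH2-:4].C[C:3](C)=[N:8]CC#N>>C[C:2]1=[N:9][CH2:4][N:8](CC#N)[C:3]1(C)C`

The pair shown is made of two reactions of a single class: from left to right as drawn, a 1,3-dipolar cycloaddition of a nitrile ylide to an imine each time.

The hydrogen member and the methyl member both have the same imine on the left-hand side: a double bond C3-N8, with two methyl groups on C3 and a cyanomethyl group on N8. Beside it stands a nitrile ylide, a chain of three atoms in which C2 is triple-bonded to N9 and N9 is bonded to the methylene end, C4, with a positive charge drawn on N9 and a negative one on C4. The right-hand side of each reaction is a single molecule, a five-membered ring of three carbons and two nitrogens. The ring runs C2, C3, N8, C4, N9. Two bonds stand there that the left-hand side lacks: C2-C3 forms and C4-N8 forms. C3-N8 drops to a single bond. The triple bond at C2 is drawn as a double bond to N9 on the right, and the charges on N9 and C4 are gone. The one group that changes is the group on C2: a hydrogen in the hydrogen member, a methyl group in the methyl member. It sits directly on an atom whose bonds change, on both sides: on the left at the triply bonded end of the ylide, on the right on the ring carbon that carries the double bond to N9 and the new bond to C3.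

One definition serves both members: right-hand side less left-hand side, taken between the separate, relaxed molecules of the two sides; the four numbers rest on the structures optimised in the gas phase; a difference of 1.0 kcal/mol or less is too close to call; above that, the lower reaction energy is the more negative or less positive one; only the medium changes; the reaction energies stay electronic and at B3LYP-D3(BJ)/def2-SVP.

Taken in the gas phase, the reaction energy is -60.6 kcal/mol in the hydrogen member's case and -62.6 kcal/mol in the methyl member's, so that the methyl member lies 2.0 kcal/mol lower.

The reaction energies in a conductor-like polarizable continuum model of acetonitrile are -58.8 kcal/mol (the hydrogen member) and -61.3 kcal/mol (the methyl member); the difference comes to 2.5 kcal/mol, and the lower value belongs to the methyl member.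

The difference, the methyl member's reaction energy less the hydrogen member's, is itself a reaction energy: that of a formal exchange, the methyl member's reaction run forwards and the hydrogen member's run backwards.

Between the gas phase and the conductor-like model of acetonitrile the shifts in reaction energy are +1.8 kcal/mol for the hydrogen member, +1.3 kcal/mol for the methyl member; the difference reads -2.0 kcal/mol in the gas phase and -2.5 kcal/mol in the conductor-like model of acetonitrile and so changes by 0.5 kcal/mol.

For 41 pairs from 41 reactions of the class, this change of medium shifts a reaction energy by 1.6 kcal/mol and the difference within a pair by 0.4 kcal/mol, median sizes; in eight pairs out of ten the difference changes by at most 0.8 kcal/mol; a lower member can be named in the gas phase in 35 pairs: in the conductor-like model of acetonitrile the same member is lower in 35, the other in none, and the call is too close in none; that count includes this pair.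

Given a further pair from this class, the difference in the conductor-like model of acetonitrile can be put equal to the one in the gas phase, a rule that is off by 0.8 kcal/mol or less eight times out of ten; the ranking is kept in 35 of 35 ranked pairs; one reaction energy alone shifts by 1.6 kcal/mol in the median, at least double the 0.4 kcal/mol of a difference; the counts compare one setting with the other and give no verdict on the continuum model.

For this pair the rule is off by 0.5 kcal/mol, a miss within the 0.8 kcal/mol that covers eight pairs in ten; in the gas phase as in the conductor-like model of acetonitrile, the lower reaction energy belongs to the methyl member.

How often such an estimate holds was counted on some computed cases of the class; for further cases it may hold less often.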